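Question: which bonds have to be made and broken in the step `Cl[C:8][F:9].CC(C)C[SiH:2](C)C>>CC(C)C[Si:2](C)(C)[C@@H:8](Cl)[F:9]`, and what stands on each side of it?

The bonds to be made are C8-Si2 and C8-H2, and the bond to be broken is Si2-H2. As drawn, from left to right, this step is an insertion of a singlet carbene into the Si-H bond of a hydrosilane.

The left side holds two separate neutral molecules. One is the carbene `[F:9][C:8]Cl`, whose carbon C8 is drawn with just two bonds and carries two different halogens, the fluorine F9 and a chlorine atom. The other is the hydrosilane `CC(C)C[SiH:2](C)C`, whose silicon atom Si2 has four bonds: one to the hydrogen H2, two to methyl groups and one to an isobutyl group. The right side holds one neutral molecule, `CC(C)C[Si:2](C)(C)[C@H:8]([F:9])Cl`, and every atom of the two starting molecules is found in it, with a by-product absent from the drawing. In this silane C8 has four bonds, and the four atoms bonded to it are all different: Si2, the former H2, F9 and the chlorine atom. C8 is therefore a stereocentre, drawn with one defined configuration, and it is the one stereocentre of the step. Si2 has four bonds on both sides, with C8 standing in the place that H2 holds on the left.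

Throughout this class two molecules become one; both reaction energies are differences between the separate, relaxed molecules of the two sides, product side less reactant side; everything here is at B3LYP-D3(BJ)/def2-SVP in the gas phase, the geometries and harmonic frequencies too; 298.15 K, every species an ideal gas at 1 atm; the entropy term means minus the temperature times the entropy of the product side less that of the reactant side, so lost entropy shows as a plus. This step's reaction energy is -75.2 kcal/mol in electronic energy and -58.4 kcal/mol in free energy: a correction of +16.8 kcal/mol. The entropy term alone comes to +12.5 kcal/mol: the product is one molecule where two moved and turned freely, and that motion is now vibration; the remaining +4.3 kcal/mol of the correction comes from zero-point energy and thermal enthalpy. Whatever the class, over 30,148 computed steps in which two molecules become one, the largest with 28 non-hydrogen atoms, the corrections have +18.1 kcal/mol as their median, and four in five of them lie from +16.0 kcal/mol to +19.8 kcal/mol; for a similar step of a class not counted here the rule by the count of molecules says: add 18.1 kcal/mol to its electronic reaction energy; margin 2.1 kcal/mol. That margin comes from the classes counted, most of them cycloadditions, and does not hold for every class: many steps that join two molecules add only about 15 kcal/mol. +16.6 kcal/mol is the median correction of 41 counted steps of this one class; four in five of them lie from +15.4 kcal/mol to +18.3 kcal/mol; this step lies inside that range. The reaction energy in free energy of a further step of this class is estimated as its electronic reaction energy plus 16.6 kcal/mol, the margin being 1.7 kcal/mol, that range's farthest reach from its median, which covers at least four in five of the counted steps; what the margin covers is the correction's spread, not the error of a reaction energy. For this step the estimate by the count of molecules is -57.1 kcal/mol, the computed value -58.4 kcal/mol: 1.3 kcal/mol away, inside the count's margin of 2.1 kcal/mol. The class's rule yields -75.2 kcal/mol plus 16.6 kcal/mol, that is -58.6 kcal/mol, and leaves 0.2 kcal/mol to the computed -58.4 kcal/mol: inside the class's margin of 1.7 kcal/mol; of the two the class's rule lands nearer.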